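Which groups sit on the reacting atoms of `C[C:1](C)(c1ccccc1Cl)[c:8]1[n:9][o:5][c:2](=O)[o:4]1>>C[C:1](C)(c1ccccc1Cl)[N:9]=[C:8]=[O:4].O=[C:2]=[O:5]`? C1 bears two methyl groups and a phenyl ring with a chlorine on the ring carbon next to the point of attachment. Its fourth bond goes to C8, and C1 carries no hydrogen. C8 belongs to a five-membered ring that runs C8, N9, O5, C2, O4 and back to C8. C2 also carries a carbonyl oxygen outside that ring.

As drawn, from left to right, this step is a loss of carbon dioxide from a dioxazolone to an isocyanate (the Lossen type).

What stands on the product side? Two molecules stand there. The larger is `C[C:1](C)([N:9]=[C:8]=[O:4])c1ccccc1Cl`, in which C1 is bonded to N9 and a chain of two double bonds runs from N9 through C8 to O4. The other is `O=[C:2]=[O:5]`, in which C2 holds O5 and the former carbonyl oxygen.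

Which bonds are new, and which are gone? C1-N9 forms, as C1 passes from C8 to N9, the ring neighbour of C8. C1-C8 breaks, N9-O5 breaks and C2-O4 breaks. These breaks open the ring and divide its atoms between the two molecules: N9, C8 and O4 go to the chain on C1, while C2 and O5 go to the small molecule.

What becomes of the two oxygens that lose a ring partner? O5 leaves N9 and stays on C2, and O5-C2 rises to a double bond. O4 leaves C2 and stays on C8, and C8-O4 rises to a double bond.

Both levels are run on one set of geometries, from B3LYP-D3(BJ)/def2-SVP; electronic energies in the gas phase are used throughout; reaction energies are differences between the separate, relaxed molecules of the two sides.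

From B3LYP-D3(BJ)/def2-SVP to ωB97M-V/def2-TZVP this step's reaction energy goes from -41.1 kcal/mol to -37.5 kcal/mol, a shift of +3.6 kcal/mol.

Among the 256 steps counted for this class, the median shift is +3.1 kcal/mol, with eight of ten between +2.8 kcal/mol and +3.5 kcal/mol; among those counted, this step lies over that span.

On a further step of the class, the reaction energy at ωB97M-V/def2-TZVP is estimated as the one at B3LYP-D3(BJ)/def2-SVP plus 3.1 kcal/mol, give or take 0.4 kcal/mol, that span's farthest reach from its median; such a margin covers the move from one level to the other and says nothing of the error left at the second.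

Worked on this step, -41.1 kcal/mol plus 3.1 kcal/mol makes -38.0 kcal/mol; the value computed at ωB97M-V/def2-TZVP is -37.5 kcal/mol, 0.5 kcal/mol away, outside the margin.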